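First look, through the forecaster's eyes: `COC(=O)[C:3]1=[C:4](c2ccccc2F)[CH2:2][N:8]=[N:1][CH2:7]1>>COC(=O)[C:3]([C:4](c1ccccc1F)=[CH2:2])=[CH2:7].[N:8]#[N:1]`. The forecaster thought that this ring should split in two in a single event. I slow down and read the drawing myself. The ring has six atoms: C3, C4, C2, N8, N1 and C7. C3 carries the ester group. C4 carries the fluorophenyl ring. C3-C4 is drawn double, and so is N1-N8. C2-N8 and C7-N1 break. On the right, C2-C4 and C3-C7 are drawn double, C4-C3 is drawn single, and N1-N8 is drawn triple. That gives me a diene and dinitrogen.

The step drawn here, read from left to right, is a retro-Diels-Alder loss of dinitrogen from a 3,6-dihydropyridazine to a diene.

Now I follow the forecast, one step at a time. The forecaster reasoned that the drive would come from the stability of dinitrogen and from the new conjugated diene. It expected a strongly exothermic step. The forecaster concluded that the transition state should therefore be early. Next comes the barrier. The forecaster reasoned that two carbon-nitrogen bonds would have to weaken before the nitrogen bonding paid back. It expected the conjugating substituents to lower the barrier. The forecaster judged its figure from those two effects. Then the lengths. The forecaster expected the two bonds to break almost in concert. It reasoned that the ester group on C3 should delocalize electron density better than the fluorophenyl ring on C4. The forecaster concluded that C7-N1 should be somewhat further stretched than C2-N8. It pictured both bonds short of full cleavage.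

That is the whole forecast. I turn to the calculation, and I need an energy convention before anything else. Unless something else is named, an energy here is an electronic energy at ωB97M-V/def2-TZVP on geometries from B3LYP-D3(BJ)/def2-SVP in the gas phase, and a barrier is counted from the minimum at the reactant end of the path.

How high is the barrier? The calculation gives a 14.0 kcal/mol barrier in electronic energy above the minimum at the reactant end of the path at ωB97M-V/def2-TZVP//B3LYP-D3(BJ)/def2-SVP in the gas phase. The blind forecast of 33.0 kcal/mol for the barrier in electronic energy above the minimum at the reactant end of the path at ωB97M-V/def2-TZVP//B3LYP-D3(BJ)/def2-SVP in the gas phase lies 19.0 kcal/mol over the calculated value.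

I note the other end of the path as well. The step comes with a reaction energy of -35.9 kcal/mol in electronic energy between the minima at the two ends of the path at ωB97M-V/def2-TZVP//B3LYP-D3(BJ)/def2-SVP in the gas phase.

What is the shape of the path? The path has a single stage.

So there is one saddle point to inspect, and I take the breaking bonds one at a time. My starting point is the reactant, which has C2-N8 at 1.50 Å at the reactant end of the path and C7-N1 at 1.50 Å.

Now the saddle point. The optimised structure has C2-N8 at 1.92 Å at the transition state. The forecast of 2.08 Å for C2-N8 is 0.16 Å longer than the calculated value.

On to the second breaking bond. The same structure has C7-N1 at 1.78 Å. The forecast of 2.18 Å for C7-N1 is 0.40 Å longer than the calculated value. The forecast that C7-N1 would be further stretched than C2-N8 does not hold: C2-N8 is the longer bond at the saddle point.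

Lengths alone leave me short of the electronic picture, so I move to bond orders and charges. The charges are IAO charges and the bond orders are of Wiberg's kind, in the IAO basis, at B3LYP-D3(BJ)/def2-SVP.

I start with the breaking pair, which shows C2-N8 with a bond order of 0.53 at the transition state and C7-N1 with a bond order of 0.61. The carbon framework carries C2-C4 with a bond order of 1.32, C3-C7 with a bond order of 1.25 and C4-C3 with a bond order of 1.43. The nitrogen pair has N1-N8 with a bond order of 2.38.

For the charges, I keep each atom beside its own reactant value. One nitrogen starts with -0.09 e on N1 at the reactant end of the path and then has -0.04 e on N1 at the transition state. The other starts with -0.09 e on N8 at the reactant end of the path and then has -0.06 e on N8 at the transition state.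

How far along the path is the saddle point? C2-N8 has covered 45% of the way to its product bond order, and C7-N1 has covered 36% of the way to its product bond order. On average the two breaking bonds stand at 41% of their change in bond order. The pair has a synchronicity of 0.89 at the transition state. The blind forecast that the transition state would be early does not hold: the saddle point is central.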